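`Fc1c(F)c(F)c(C(c2c(F)c(F)c(F)c(F)c2F)[S@@H+:9][SiH2-:3])c(F)c1F`

Which bonds change, and between which atoms, when the adduct drawn below turns into its product, and what does the calculation give for the barrier of that change?

The reacting atoms are S9, Si3 and H9. In the reactant S9 has three partners: Si3, H9 and a carbon that carries one hydrogen and two pentafluorophenyl rings, each ring with five fluorine atoms. Si3 has S9 and two hydrogens as its partners. The reaction as drawn is `Fc1c(F)c(F)c(C(c2c(F)c(F)c(F)c(F)c2F)[S@@H+:9][SiH2-:3])c(F)c1F>>Fc1c(F)c(F)c(C(c2c(F)c(F)c(F)c(F)c2F)[S:9][SiH3:3])c(F)c1F`.

As drawn, from left to right, this step is a shift of a hydrogen from sulfur to silicon in the Lewis adduct of a silylene with a single thiol molecule, the second half of the insertion into the S-H bond, computed in the gas phase.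

H9 passes from S9 to Si3: the S9-H9 bond breaks and the Si3-H9 bond forms, in the same step. The reactant bears a formal positive charge on S9 and a formal negative charge on Si3, and the product bears a formal charge on neither atom. In the product S9 has two partners, that same carbon and Si3. Si3 has four partners, S9 and three hydrogens, and H9 is one of the three.

All barriers rest on electronic energies from B3LYP-D3(BJ)/def2-SVP; as its zero a barrier has the reactant at its lowest located minimum; nothing was optimised in a solvent model: the gas-phase geometries are kept, and the energy in such a model is computed on them as they are. From the gas phase to a conductor-like polarizable continuum model of acetonitrile this step's barrier goes from 15.2 kcal/mol to 18.9 kcal/mol, and the shift is +3.7 kcal/mol. In the class as counted, 141 steps, the shifts centre on a median of +3.7 kcal/mol, with eight of ten inside +2.8 kcal/mol to +4.6 kcal/mol; this step is one of the counted; it lies within that span. Turning to a further step of this class, add 3.7 kcal/mol to the value in the gas phase, and the result estimates that step's barrier in the conductor-like model of acetonitrile; that estimate has a margin of 0.9 kcal/mol, the farthest that the span runs from its median; such a margin leaves the continuum model's own error aside. For the step at hand, 15.2 kcal/mol plus 3.7 kcal/mol gives 18.9 kcal/mol, the very value computed in the conductor-like model of acetonitrile, to the tenth; with nothing added the gap would be 3.7 kcal/mol.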